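Where along its path does the saddle point of this step lie, and how does that compare with the rest of its class?

Let us take it slowly and begin with what the drawing carries at the reacting atoms, in this reaction: `CC(=O)N(C)[C@]1(C)C[C@@H:5]2[N:9]=[N:7][C@@:1]1(C)[N:4]=[N:3]2>>CC(=O)N(C)[C@]1(C)C[CH:5]=[N:9][N:7]=[C:1]1C.[N:3]#[N:4]`. C1 and C5 are the two carbons where the bicycle branches, and they are not alike. C1 carries a methyl group and no hydrogen, while C5 carries one hydrogen. The ring carbon next to C1 also has no hydrogen: it holds a methyl group and an amide nitrogen, and that nitrogen in turn carries a methyl group and an acetyl group. We will call this the amide-bearing carbon. The ring neighbour of C5 on that side is a methylene, which links C5 to the amide-bearing carbon. The remaining neighbours of C1 are N4 and N7, and those of C5 are N3 and N9.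

Three links therefore join C1 to C5: N4 and N3, double-bonded to each other; N7 and N9, double-bonded to each other; and the two-carbon link. Each of these three links has two atoms, and any two of them close a six-membered ring.

As drawn, from left to right, this step is a retro-Diels-Alder loss of dinitrogen from the bicyclic adduct of an azine and an alkene.

Now follow the bonds. Two bonds break, C1-N4 and N3-C5. Once both are cut, N3 and N4 have no tie left to the carbons and leave as a molecule of their own. N4-N3 rises to a triple bond. In the remaining skeleton, C1-N7 rises to a double bond and C5-N9 rises to a double bond, while N9-N7 drops to a single bond. What remains is a monocyclic product whose ring has six atoms. Reading round it from C1, we meet N7, N9, C5, the methylene and the amide-bearing carbon. C1 keeps its methyl group, C5 keeps its hydrogen, and the amide-bearing carbon keeps both of its groups. The reactant is drawn with three stereocentres, at C1, C5 and the amide-bearing carbon; in the product the amide-bearing carbon alone remains one. The two breaking bonds differ at their carbon ends: C1-N4 sits on the carbon with the methyl group, N3-C5 on the carbon with the hydrogen.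

So how far have these two bonds come at the saddle point?

Energies are electronic, at B3LYP-D3(BJ)/def2-SVP in the gas phase, counted from the minimum at the reactant end of the path; how far a bond has come means the share made of its change in Wiberg bond order between the path's two ends. 8.7 kcal/mol is the barrier, -39.8 kcal/mol the reaction energy. At the saddle point C1-N4 measures 1.86 Å (bond order 0.53) and N3-C5 measures 1.78 Å (bond order 0.59). There the two breaking bonds have come 42% of their way on the mean; in its class, 376 steps computed alike, the median is 39% and eight of ten lie between 36% and 42%: this step lies at the upper edge of that span, within a point of its end. Cut in two at their median reaction energy, -35.3 kcal/mol, these steps stand so: the more downhill half has its saddle points at a median of 38%, the other half at 39%: within a point of each other: in this class the two halves do not part; this step is of the more downhill half. The 167 classes computed alike, cut in three by their median reaction energies: in the most downhill third (-107.9 kcal/mol to -35.0 kcal/mol) the classes' saddle points lie at a median of 26%, in the middle third at 39%, in the third at the uphill end (-7.8 kcal/mol to +38.4 kcal/mol) at 51%; this step's class, at -35.3 kcal/mol, is of the first third; for related steps textbooks know this direction, the more downhill the earlier the saddle point, as the Hammond postulate. On a next step of this step's class allow for 3 points to either side of the class's median: eight of ten or more of its steps lie within that.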